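Which bonds have to be made here, and which have to be lost? The reaction as drawn is `F[C:9]([CH:7]=[CH2:4])=[CH2:5].FC[CH:3]=[O:6]>>FC[C@@H:3]1[CH2:4][CH:7]=[C:9](F)[CH2:5][O:6]1`. Two new bonds are needed: C4-C3 forms and C5-O6 forms. Nothing is severed outright, yet the drawing demands more than the two new bonds. C4-C7 drops to a single bond. C9-C5 drops to a single bond. C3-O6 drops to a single bond. C7-C9 rises to a double bond. The fluorine stays on C9 and the fluoromethyl group stays on C3. The step drawn here, read from left to right, is a hetero-Diels-Alder reaction of a diene with a heterodienophile.

What is the evidence built on? The saddle point and the minima on both sides were optimised at B3LYP-D3(BJ)/def2-SVP in gas phase, and every other level is a single point on those structures. At the saddle point the reacting atoms form a ring of six atoms, and its shape is exo. Two things remain open. How high is the barrier at the level that found these structures? And how far does the number differ from level to level?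

Energies need a convention before they mean anything. Unless something else is named, an energy here is an electronic energy at B3LYP-D3(BJ)/def2-SVP in the gas phase and a barrier is counted from the separated molecules. For the level that found the structures, the calculation brings a 21.3 kcal/mol barrier in electronic energy above the separated molecules at B3LYP-D3(BJ)/def2-SVP in the gas phase.

What do the single points report? The first of them brings a 25.9 kcal/mol barrier in electronic energy above the separated molecules at M06-2X/6-311+G(d,p)//B3LYP-D3(BJ)/def2-SVP in the gas phase. With the basis set changed, the saddle point comes out with a 27.1 kcal/mol barrier in electronic energy above the separated molecules at M06-2X/def2-TZVP//B3LYP-D3(BJ)/def2-SVP in the gas phase. A different functional yields a 22.1 kcal/mol barrier in electronic energy above the separated molecules at PBE0-D3(BJ)/def2-TZVP//B3LYP-D3(BJ)/def2-SVP in the gas phase. One more functional yields a 28.3 kcal/mol barrier in electronic energy above the separated molecules at ωB97X-D/def2-TZVP//B3LYP-D3(BJ)/def2-SVP in the gas phase.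

Now the two ends of the step: what separates the starting molecules from the ring product? The level of the structures gives a reaction energy of -28.6 kcal/mol in electronic energy between the separate, relaxed molecules of the two sides at B3LYP-D3(BJ)/def2-SVP in the gas phase. The single points begin with a reaction energy of -30.0 kcal/mol in electronic energy between the separate, relaxed molecules of the two sides at M06-2X/6-311+G(d,p)//B3LYP-D3(BJ)/def2-SVP in the gas phase. Next stands a reaction energy of -29.4 kcal/mol in electronic energy between the separate, relaxed molecules of the two sides at M06-2X/def2-TZVP//B3LYP-D3(BJ)/def2-SVP in the gas phase. After that comes a reaction energy of -31.6 kcal/mol in electronic energy between the separate, relaxed molecules of the two sides at PBE0-D3(BJ)/def2-TZVP//B3LYP-D3(BJ)/def2-SVP in the gas phase. The series closes with a reaction energy of -27.3 kcal/mol in electronic energy between the separate, relaxed molecules of the two sides at ωB97X-D/def2-TZVP//B3LYP-D3(BJ)/def2-SVP in the gas phase.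

What remains is the distance of each barrier from the reference, and a sceptic takes the levels in the same order. With B3LYP-D3(BJ)/def2-SVP as the reference, M06-2X/6-311+G(d,p)//B3LYP-D3(BJ)/def2-SVP gives a barrier, counted from the separated molecules, that is 4.6 kcal/mol higher, in electronic energy in the gas phase. The next basis set needs its own entry: with B3LYP-D3(BJ)/def2-SVP as the reference, M06-2X/def2-TZVP//B3LYP-D3(BJ)/def2-SVP gives a barrier, counted from the separated molecules, that is 5.8 kcal/mol higher, in electronic energy in the gas phase. The next functional has its entry as well: with B3LYP-D3(BJ)/def2-SVP as the reference, PBE0-D3(BJ)/def2-TZVP//B3LYP-D3(BJ)/def2-SVP moves the barrier, counted from the separated molecules, by no more than 0.8 kcal/mol, in electronic energy in the gas phase: the two values count as about the same. The series ends here: with B3LYP-D3(BJ)/def2-SVP as the reference, ωB97X-D/def2-TZVP//B3LYP-D3(BJ)/def2-SVP gives a barrier, counted from the separated molecules, that is 7.0 kcal/mol higher, in electronic energy in the gas phase.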